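Which groups sit on the reacting atoms in `C[C:8](=[CH2:7])[CH2:4][S@@:1](C)=[N:3]C(=O)C#N>>C[C:8]([CH2:7][N:3](C(=O)C#N)[S:1]C)=[CH2:4]`? S1 carries a methyl group, the methylene carbon C4 and a double bond to N3, and N3 carries a carbonyl group whose carbon bears a cyano group. As drawn, from left to right, this step is a [2,3] rearrangement of an allyl sulfilimine to an N-allyl sulfenamide.

What lies beyond C4? C4 is joined to C8, and C8 bears a methyl group and a double bond to the methylene end C7. The three carbons C4, C8 and C7 make up the allyl unit, with S1 on C4 and C7 open at the other end.

Which bonds change? C7-N3 forms and C4-S1 breaks. C8-C4 rises to a double bond, and C7-C8 drops to a single bond. The sulfur-nitrogen link is drawn double on the left and single on the right.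

What is new in the product? N3 now bears C7, S1 and the carbonyl group, S1 holds only its methyl group and N3, and C4 is the methylene end of the new double bond.

Barriers from the reactant at its lowest located minimum, in electronic energy, in the gas phase, on geometries optimised at B3LYP-D3(BJ)/def2-SVP. The barrier of this step: 17.8 kcal/mol at B3LYP/def2-SVP; 15.7 kcal/mol at B3LYP-D3(BJ)/def2-SVP; the move, -2.1 kcal/mol. The moves of 70 steps computed alike in its class have the median -2.0 kcal/mol; the middle eight tenths reach from -3.3 kcal/mol to -0.8 kcal/mol: this step lies inside that span. Take the barrier at B3LYP/def2-SVP of a next step computed alike and add the median of its class; the barrier at B3LYP-D3(BJ)/def2-SVP should lie within 1.3 kcal/mol of that: eight of ten or more of the steps counted came within the allowance. This step's own barriers, 17.8 kcal/mol at B3LYP/def2-SVP and 15.7 kcal/mol at B3LYP-D3(BJ)/def2-SVP, differ by 2.1 kcal/mol; the sum with the median is 15.8 kcal/mol, 0.1 kcal/mol the distance left: within the allowance. This step belongs to the 70 steps counted. B3LYP-D3(BJ)/def2-SVP puts this step's barrier too low: on the same geometries ωB97M-V/def2-TZVP gives 26.7 kcal/mol.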